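I sit where the forecaster sat, and I see only this: `C1N2Cc3c(cccc3)C[N:9]([C@]1(CC2)c1ccccc1)CCC[CH2:8][Br:1]>>[Br-:1].c1c2C[N+:9]3(CCC[CH2:8]3)[C@]3(c4ccccc4)CN(CC3)Cc2ccc1`.

What happens here is a ring closure in which an amine displaces bromide from its own chain. The forecaster reasoned that N9 would attack C8 from the back and expel bromide. I read the charges off the drawing. The reactant is neutral. The products are a cation and a bromide anion. The forecaster concluded that the step would have to pay for this charge separation through internal electrostatics in the gas phase. It expected a late transition state for that reason.

Next come the points for and against. The forecaster argued that the four-carbon tether would help the ring closure. It reasoned that the closure would bend the nitrogen-carbon-bromine angle away from linear, at some cost. It judged that the bridged framework around N9 should raise the barrier a little. It argued that a trialkyl-type amine should be a good donor. It expected the aromatic rings to help stabilise the growing cation. The forecaster concluded that these points should net out to a single figure for the barrier.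

Then the geometry. The forecaster pictured Br1-C8 stretched far beyond its normal length. The forecaster expected C8-N9 to be fairly short. It reasoned that the ring and the framework at nitrogen should keep that bond from closing fully.

I turn to the calculation. OrbMol v2 (a neural network potential) supplied the structures and energies. The scale is gas-phase free energy (low modes after Grimme, 298 K, 1 atm), from the minimum at the start of the path.

I take the energy of the whole step now. The calculation finds a reaction energy of 11.1 kcal/mol, from start to end of the path, the products lying together as an ion pair. Now the height. This step has a barrier of 27.8 kcal/mol. The blind forecast of 23.0 kcal/mol for the barrier came out 4.8 kcal/mol too low. The barrier comes from a single starting conformer.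

I move on to the bonds. Wiberg bond orders were taken from GFN2-xTB. The optimised structure shows C8-N9 with a bond order of 0.35 in the transition state and Br1-C8 with a bond order of 0.52.

I take the breaking bond now. The reactant has Br1-C8 of length 1.95 Å at the path's reactant end. Then comes Br1-C8 at 2.53 Å at the transition state. The forecast of 2.60 Å for Br1-C8 was 0.07 Å too long.

One bond remains, the new one. For it I note C8-N9 of length 1.53 Å in the path's last minimum. Against that stands C8-N9 at 2.03 Å in the transition state. The forecast of 2.05 Å for C8-N9 lay 0.02 Å too long. The potential stands in for ωB97M-V with def2-TZVPD. The uphill reaction energy belongs to the gas phase. A polar solvent stabilises the ammonium and bromide ions, and there such a ring closure runs downhill.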